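The reaction as drawn puts two small molecules side by side, and the groups at their reacting atoms can be read straight off: `[BH3-:4][NH3+:8].COC/[N:3]=[CH:5]/c1ccccc1>>[BH2:4][NH2:8].COC[NH:3][CH2:5]c1ccccc1`. The step drawn here, read from left to right, is a transfer of two hydrogens from an amine borane to an imine. On the left sits the amine borane, a boron atom B4 joined to a nitrogen atom N8. B4 carries three hydrogens and a formal negative charge, and N8 carries three hydrogens and a formal positive charge. Of these six hydrogens, two take part: H4 on B4 and H8 on N8. The other four stay where they are. The imine has a double bond between N3 and C5. On C5 stand a phenyl ring and one hydrogen. On N3 stands a methylene group, and that methylene carries a methoxy group, which puts the oxygen two bonds away from N3. N3 has no hydrogen as drawn. N3 and C5 are the two atoms that receive hydrogen. Four bonds to hydrogen change. H8-N8 breaks and H8-N3 forms, so H8 passes from nitrogen to nitrogen. B4-H4 breaks and H4-C5 forms, so H4 passes from boron to carbon. C5-N3 drops to a single bond. The product from the imine is a neutral amine: N3 now bears the former H8, and C5 bears two hydrogens beside its phenyl ring. The other product keeps boron and nitrogen joined, drawn with two hydrogens on each atom and with neither formal charge. Both barriers are electronic energies in the gas phase, counted from the separated molecules, on geometries from B3LYP-D3(BJ)/def2-SVP. 5.9 kcal/mol at B3LYP-D3(BJ)/def2-SVP, 13.1 kcal/mol at ωB97M-V/def2-TZVP: this step's barrier moves by +7.2 kcal/mol between the two. Its class, 44 steps computed alike, has a median of +7.1 kcal/mol for that change, with eight of ten from +6.5 kcal/mol to +8.5 kcal/mol: this step lies inside that span. The barrier at B3LYP-D3(BJ)/def2-SVP with the class's median added came within 1.4 kcal/mol of the barrier at ωB97M-V/def2-TZVP in eight of ten or more of these steps: allow for as much on a next step of the class. Tried on this step: 13.0 kcal/mol expected, 13.1 kcal/mol found at ωB97M-V/def2-TZVP: off by 0.1 kcal/mol, inside the allowance.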